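A synthetic chemist reads a step like this from the drawing, and that is all the forecaster had: the two structures, the bonds that change, the level, the medium and the question asked. It had no number from the calculation. The drawing is this: `CC(C)(C)c1cs[c:8]([N:5]=[N+:6]=[N-:2])[n:1]1>>CC(C)(C)c1cs[c:8]2[n:5][n:6][n:2][n:1]12`.

The step drawn here, read from left to right, is an azide-tetrazole ring closure.

On the left, the azide chain runs from C8 through N5 and N6 to N2, and C8 belongs to a thiazole ring. N1 is the ring nitrogen beside C8, and a tert-butyl group stands on the ring carbon on the other side of N1. On the right, N1 and N2 are joined. The product carries a new five-membered ring fused to the thiazole. N1-N2 is the one bond drawn as new, and no bond is drawn as breaking. Sulfur and the tert-butyl group keep their places in both drawings.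

The forecaster pictured the lone pair on N1 pushing into the azide end at N2 as the azide bent. The forecaster reasoned that N1 would be only a moderate nucleophile, since its ring should already be short of electrons at C8. It judged that this would make the closure harder than for a more basic ring nitrogen. The tert-butyl group was thought to be too remote to matter to the climb, but calling it remote was a mistake: it stands on the carbon next to N1. The forecaster expected the lowest reactant form to have the azide turned away from N1, and it reasoned that this would add a conformational cost. The forecaster inferred a barrier from these costs. The forecaster reasoned that the new bond at the transition state should stand roughly midway between the open contact in the bent azide and the finished ring bond. The forecaster concluded that the transition state would be central, since the azide chain should be only partly changed and the new bond partly made.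

Now to the calculation. The level is PBE0-D3(BJ)/def2-TZVP//B3LYP-D3(BJ)/def2-SVP in the gas phase and the energies are given in free energy (low modes after Grimme, 1 M), unless something else is named; a barrier is counted from the reactant at its lowest located minimum.

For this closure the calculation gives a 22.7 kcal/mol barrier in free energy (low modes after Grimme, 1 M) above the reactant at its lowest located minimum at PBE0-D3(BJ)/def2-TZVP//B3LYP-D3(BJ)/def2-SVP in the gas phase.

The blind forecast of 24.5 kcal/mol for the barrier in free energy (low modes after Grimme, 1 M) above the reactant at its lowest located minimum at PBE0-D3(BJ)/def2-TZVP//B3LYP-D3(BJ)/def2-SVP in the gas phase came out 1.8 kcal/mol too high, which counts as a hit.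

The balance of the whole step is a reaction energy in free energy (low modes after Grimme, 1 M) between the separate, relaxed molecules of the two sides at PBE0-D3(BJ)/def2-TZVP//B3LYP-D3(BJ)/def2-SVP in the gas phase that comes to 1.2 kcal/mol. The path runs in one stage.

Turning to the new bond, the optimised structure has N1-N2 measuring 1.97 Å at the transition state.

The forecast of 2.00 Å for N1-N2 came out 0.03 Å too long, which counts as a hit.

The closed ring has N1-N2 measuring 1.35 Å at the product end of the path.

Charges are IAO charges and bond orders are Wiberg bond orders in the IAO basis, at B3LYP-D3(BJ)/def2-SVP.

At the ring nitrogen, the charge runs from -0.34 e on N1 at the reactant end of the path to -0.22 e on N1 at the transition state. At the azide end, it runs from -0.12 e on N2 at the reactant end of the path to -0.06 e on N2 at the transition state.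

How far has each bond come? The computed structure has N1-N2 with a bond order of 0.47, alongside C8-N5 with a bond order of 1.22. Along the remaining two bonds stand N6-N2 with a bond order of 2.08 and C8-N1 with a bond order of 1.47. N1-N2 has made 38% of its change in bond order.

The blind forecast that the transition state would be central does not hold: the transition state is early.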